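In `CC(=O)[N-:5][N+:9](C)=[CH2:2]` the reacting atoms form a chain of three: C2, a methylene end, is double-bonded to N9, N9 carries a methyl group and a formal positive charge, and N5 next to it carries an acetyl group and a formal negative charge. In `C[C:7](C#N)=[CH2:6]` the two reacting atoms are the ends of one double bond: C6 is a bare methylene end, while C7 bears both a methyl group and a cyano group. The ends of the two molecules can pair in two ways, so the fork is one of orientation.

In the paths called substituted carbon at carbon, C2-C7 and N5-C6 form, and the reaction is `CC(=O)[N-:5][N+:9](C)=[CH2:2].C[C:7](C#N)=[CH2:6]>>CC(=O)[N:5]1[N:9](C)[CH2:2][C@@:7](C)(C#N)[CH2:6]1`. In the paths called substituted carbon at nitrogen, C2-C6 and N5-C7 form, and the reaction is `CC(=O)[N-:5][N+:9](C)=[CH2:2].C[C:7](C#N)=[CH2:6]>>CC(=O)[N:5]1[N:9](C)[CH2:2][CH2:6][C@:7]1(C)C#N`. In both orientations, C2-N9 drops to a single bond and C6-C7 drops to a single bond. Either way the product holds a five-membered ring. The shape of the transition state then divides each orientation into an exo and an endo path, giving four paths from the same starting structures.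

From the structures, one would expect the cyano group to polarise the alkene and make C6 the electrophilic end. The forecaster reasoned that N5 would be the more electron-rich end of the dipole despite its acetyl group. It mistakenly reasoned that joining N5 to C7 and C2 to C6 should give the better electronic match, though these polarities in fact pair the electron-rich N5 with the electrophilic C6. The forecaster judged that this supposed match would outweigh the cost of making C7 quaternary next to the acetyl group. The forecaster expected each endo path to lie slightly below its exo partner. It reasoned that the slender cyano group should cost less than methyl in the inward position. The forecaster expected the orientation to count for more than the endo and exo choice.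

Energies are given in electronic energy at ωB97M-V/def2-TZVP//B3LYP-D3(BJ)/def2-SVP in the gas phase, unless something else is named, and a barrier is counted from the separated molecules. The blind forecast that the barriers would rise in the order the endo substituted carbon at nitrogen path, the exo substituted carbon at nitrogen path, the endo substituted carbon at carbon path and the exo substituted carbon at carbon path does not hold: in rising order of the barrier in electronic energy above the separated molecules at ωB97M-V/def2-TZVP//B3LYP-D3(BJ)/def2-SVP in the gas phase: the endo substituted carbon at carbon path, 8.7 kcal/mol, and the endo substituted carbon at nitrogen path, 9.3 kcal/mol, about the same; the exo substituted carbon at carbon path, 10.7 kcal/mol; the exo substituted carbon at nitrogen path, 11.9 kcal/mol.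

The four transition states can now be taken one by one. Bond orders are Wiberg bond orders in the IAO basis, at B3LYP-D3(BJ)/def2-SVP. For the pairing of C2 with C7 and N5 with C6, the optimised structure of the exo form has lengths of 2.37 Å for C2-C7 and 2.08 Å for N5-C6 at the transition state of the exo substituted carbon at carbon path, and the two forming bonds have made 33% of their change in bond order on average. The pairing of C2 with C6 and N5 with C7 has in its exo form lengths of 2.13 Å for C2-C6 and 2.43 Å for N5-C7 at the transition state of the exo substituted carbon at nitrogen path, and the two forming bonds have made 30% of their change in bond order on average. The endo form of that pairing has lengths of 2.02 Å for C2-C6 and 2.69 Å for N5-C7 at the transition state of the endo substituted carbon at nitrogen path, and the two forming bonds have made 32% of their change in bond order on average. The endo form of the pairing of C2 with C7 has lengths of 2.37 Å for C2-C7 and 2.10 Å for N5-C6 at the transition state of the endo substituted carbon at carbon path, and the two forming bonds have made 32% of their change in bond order on average. The transition state is early in all four paths.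

The two endo paths call for a closer look. The barrier in electronic energy above the separated molecules at ωB97M-V/def2-TZVP//B3LYP-D3(BJ)/def2-SVP in the gas phase of the endo substituted carbon at nitrogen path and that of the endo substituted carbon at carbon path lie 0.6 kcal/mol apart, which counts as about the same. The endo substituted carbon at carbon path and the endo substituted carbon at nitrogen path lie too close to name a winner. Two further gaps belong beside it. The barrier in electronic energy above the separated molecules at ωB97M-V/def2-TZVP//B3LYP-D3(BJ)/def2-SVP in the gas phase of the exo substituted carbon at carbon path lies 2.0 kcal/mol above that of the endo substituted carbon at carbon path. The barrier in electronic energy above the separated molecules at ωB97M-V/def2-TZVP//B3LYP-D3(BJ)/def2-SVP in the gas phase of the exo substituted carbon at nitrogen path lies 3.2 kcal/mol above that of the endo substituted carbon at carbon path.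

How evenly do the two new bonds grow at each transition state? In rising order of the synchronicity at the transition state: the endo substituted carbon at nitrogen path, 0.50; the exo substituted carbon at nitrogen path, 0.69; the endo substituted carbon at carbon path, 0.85, and the exo substituted carbon at carbon path, 0.86, about the same. Within the orientation that joins N5 to C7, the calculation separates the two forming bonds: at the transition state of the endo substituted carbon at nitrogen path, C2-C6 is further along than N5-C7, and C2-C6 is further along than N5-C7 at the transition state of the exo substituted carbon at nitrogen path.

The two orientations lead to two different products. In rising order of the reaction energy in electronic energy between the separate, relaxed molecules of the two sides at ωB97M-V/def2-TZVP//B3LYP-D3(BJ)/def2-SVP in the gas phase: the endo substituted carbon at carbon path, -46.9 kcal/mol, and the exo substituted carbon at carbon path, -46.9 kcal/mol, about the same; the endo substituted carbon at nitrogen path, -45.3 kcal/mol, and the exo substituted carbon at nitrogen path, -45.3 kcal/mol, about the same. Does the reaction energy go along with the barrier here?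

Among the four paths, in two of the three pairs that differ in both, the lower barrier in electronic energy above the separated molecules at ωB97M-V/def2-TZVP//B3LYP-D3(BJ)/def2-SVP in the gas phase goes with the lower reaction energy between the separate, relaxed molecules of the two sides, in the other one with the higher: the two do not go one way together; in two further pairs the barrier differs though the reaction energy does not.

The barriers can also be read at the level of the geometries. The two exo paths come to a barrier of 5.2 kcal/mol in electronic energy above the separated molecules at B3LYP-D3(BJ)/def2-SVP in the gas phase on the exo substituted carbon at carbon path and a barrier of 4.7 kcal/mol in electronic energy above the separated molecules at B3LYP-D3(BJ)/def2-SVP in the gas phase on the exo substituted carbon at nitrogen path. The two endo paths come to a barrier of 1.8 kcal/mol in electronic energy above the separated molecules at B3LYP-D3(BJ)/def2-SVP in the gas phase on the endo substituted carbon at nitrogen path and a barrier of 3.3 kcal/mol in electronic energy above the separated molecules at B3LYP-D3(BJ)/def2-SVP in the gas phase on the endo substituted carbon at carbon path.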